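Every path here starts from the same two molecules, the diene `F/[CH:6]=[CH:3]/[CH:1]=[CH2:7]` and the dienophile `CO/[CH:9]=[CH:5]/C=O`, and what differs is how they meet. In the diene, C6 carries the fluorine and C7 is the methylene end; in the dienophile, C9 carries the methoxy group and C5 the formyl group. C6 and C7 must each bond to one carbon of the C5-C9 double bond, and that can happen in two ways. One pairing makes C7-C5 and C6-C9, as drawn in `F/[CH:6]=[CH:3]/[CH:1]=[CH2:7].CO/[CH:9]=[CH:5]/C=O>>CO[C@H:9]1[C@H:6](F)[CH:3]=[CH:1][CH2:7][C@@H:5]1C=O`; its paths go by the name meta. The other makes C7-C9 and C6-C5, as drawn in `F/[CH:6]=[CH:3]/[CH:1]=[CH2:7].CO/[CH:9]=[CH:5]/C=O>>CO[C@H:9]1[CH2:7][CH:1]=[CH:3][C@H:6](F)[C@@H:5]1C=O`; its paths go by the name ortho.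

Each pairing then comes in two forms, endo and exo, named by the formyl group: on an endo path it points towards the diene's two inner carbons, on an exo path away from them. That gives four paths and four products: `CO[C@H:9]1[C@H:6](F)[CH:3]=[CH:1][CH2:7][C@@H:5]1C=O` for endo meta, `CO[C@H:9]1[CH2:7][CH:1]=[CH:3][C@H:6](F)[C@@H:5]1C=O` for endo ortho, `CO[C@H:9]1[CH2:7][CH:1]=[CH:3][C@@H:6](F)[C@@H:5]1C=O` for exo ortho and `CO[C@H:9]1[C@@H:6](F)[CH:3]=[CH:1][CH2:7][C@@H:5]1C=O` for exo meta. Each drawn product holds a ring of six atoms. On every path C1-C3 rises to a double bond, and C7-C1, C3-C6 and C5-C9 each drop to a single bond.

What has to be known next? How far apart are the reacting carbons at each transition state? Has one new bond come further than the other? How high is each barrier, and can the paths be told apart by it? Do the products differ in energy?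

Start with distances, and with a yardstick for progress: by bond order is meant the Wiberg bond order in the IAO basis, at B3LYP-D3(BJ)/def2-SVP. Take the endo meta path. At its saddle point the calculation has C7-C5 at 2.30 Å and C6-C9 at 2.12 Å at the transition state of the endo meta path. How far have these two bonds come? C7-C5 stands at 33% of its change in bond order, and C6-C9 stands at 42% of its change in bond order.

Now the other pairing, in its endo form. The optimised structure shows C7-C9 at 1.98 Å and C6-C5 at 2.45 Å at the transition state of the endo ortho path. On the same measure, C7-C9 stands at 52% of its change in bond order, and C6-C5 stands at 26% of its change in bond order.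

The exo ortho path makes the same two bonds. Its transition state has C7-C9 at 1.96 Å and C6-C5 at 2.50 Å at the transition state of the exo ortho path. As for progress, C7-C9 stands at 52% of its change in bond order, and C6-C5 stands at 26% of its change in bond order.

Then back to the meta pairing, in its exo form, where the computed structure has C7-C5 at 2.31 Å and C6-C9 at 2.11 Å at the transition state of the exo meta path. Here C7-C5 stands at 34% of its change in bond order, and C6-C9 stands at 42% of its change in bond order.

How high does each of these saddle points stand? A convention comes in here: unless something else is named, an energy here is an electronic energy at ωB97M-V/def2-TZVP on geometries from B3LYP-D3(BJ)/def2-SVP in the gas phase and a barrier is counted from the separated molecules. The endo meta path has a barrier of 23.1 kcal/mol in electronic energy above the separated molecules at ωB97M-V/def2-TZVP//B3LYP-D3(BJ)/def2-SVP in the gas phase on the endo meta path. The endo ortho path has a barrier of 23.9 kcal/mol in electronic energy above the separated molecules at ωB97M-V/def2-TZVP//B3LYP-D3(BJ)/def2-SVP in the gas phase on the endo ortho path. The exo ortho path comes to a barrier of 24.1 kcal/mol in electronic energy above the separated molecules at ωB97M-V/def2-TZVP//B3LYP-D3(BJ)/def2-SVP in the gas phase on the exo ortho path. The exo meta path shows a barrier of 22.4 kcal/mol in electronic energy above the separated molecules at ωB97M-V/def2-TZVP//B3LYP-D3(BJ)/def2-SVP in the gas phase on the exo meta path.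

Can the two meta paths be told apart? The barrier in electronic energy above the separated molecules at ωB97M-V/def2-TZVP//B3LYP-D3(BJ)/def2-SVP in the gas phase of the endo meta path and that of the exo meta path lie 0.7 kcal/mol apart, which counts as about the same. On that gap, the exo meta path and the endo meta path lie too close to name a winner. And the two ortho paths? Here the barrier in electronic energy above the separated molecules at ωB97M-V/def2-TZVP//B3LYP-D3(BJ)/def2-SVP in the gas phase on the endo ortho path, 23.9 kcal/mol, and that on the exo ortho path, 24.1 kcal/mol, are about the same. How do the two pairings stand against each other? Taking the exo meta path as the point of comparison, from the endo ortho path to the exo meta path the barrier in electronic energy above the separated molecules at ωB97M-V/def2-TZVP//B3LYP-D3(BJ)/def2-SVP in the gas phase goes down by 1.5 kcal/mol, from 23.9 kcal/mol to 22.4 kcal/mol. For the other ortho path, from the exo ortho path to the exo meta path the barrier in electronic energy above the separated molecules at ωB97M-V/def2-TZVP//B3LYP-D3(BJ)/def2-SVP in the gas phase goes down by 1.7 kcal/mol, from 24.1 kcal/mol to 22.4 kcal/mol. The four paths span a range of 1.7 kcal/mol between the lowest and the highest value of the barrier in electronic energy above the separated molecules at ωB97M-V/def2-TZVP//B3LYP-D3(BJ)/def2-SVP in the gas phase in the series.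

What about the products, once the rings are closed? Listed by energy, in rising order of the reaction energy in electronic energy between the separate, relaxed molecules of the two sides at ωB97M-V/def2-TZVP//B3LYP-D3(BJ)/def2-SVP in the gas phase: the endo meta path, -38.7 kcal/mol, and the exo ortho path, -38.5 kcal/mol, and the endo ortho path, -38.3 kcal/mol, about the same; the exo meta path, -37.1 kcal/mol.

That leaves the transition states themselves: what sets them apart? Compare the two new bonds inside each structure, one path at a time. On the meta pairing, C6-C9 at the transition state of the endo meta path, 2.12 Å, is shorter than C7-C5, 2.30 Å. The exo form gives the matching comparison: C7-C5 at the transition state of the exo meta path, 2.31 Å, is longer than C6-C9, 2.11 Å. On the ortho pairing, C7-C9 at the transition state of the endo ortho path, 1.98 Å, is shorter than C6-C5, 2.45 Å, and C7-C9 is further along than C6-C5 at the transition state of the endo ortho path. The exo form of that pairing remains to be read: C7-C9 at the transition state of the exo ortho path, 1.96 Å, is shorter than C6-C5, 2.50 Å, and at the transition state of the exo ortho path, C7-C9 is further along than C6-C5. One question remains: where along the reaction do these saddle points lie? In the calculation, the transition state is early in all four paths.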